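In the step drawn below, what does the transition state look like, and how high is its barrier?

The step is `c1ccc(cc1Cc1sc(nc1)NC(=O)c1ccc(S(=O)(=O)NC[C:8]#[CH:2])cc1)OC.c1c(F)ccc(C[N:4]=[N+:7]=[N-:9])c1>>C(c1ccc(cc1)F)[n:4]1[cH:2][c:8](CNS(=O)(c2ccc(C(=O)Nc3ncc(Cc4cc(ccc4)OC)s3)cc2)=O)[n:9][n:7]1`.

In kind, the step is a cycloaddition of an azide to a terminal alkyne that gives the 1,4-triazole.

Begin with the groups on the reacting atoms. In the substrate the alkyne carbons are C2 and C8: C2 bears the terminal hydrogen, and C8 bears the methylene group on the sulfonamide nitrogen. Further along the substrate lie a benzene ring, an amide and a thiazole ring carrying a methoxybenzyl group; none of these is bonded to C2 or C8. In the fluorobenzyl azide, N4 bears the benzylic methylene group, N7 is the central nitrogen with a formal positive charge, and N9 is the terminal nitrogen with a formal negative charge.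

As drawn, C2-N4 forms and C8-N9 forms. The ring of the product that holds these atoms has five members. This leaves several questions open. Which of the new bonds has come further at the saddle point? What bond orders do C2-C8 and N7-N9, the multiple bonds of the reactants, show there? How large is the barrier, and where does the step finish in energy?

GFN2-xTB provided both the charges and the Wiberg bond orders. Both geometries and energies were taken from OrbMol v2 (a neural network potential). The potential approximates ωB97M-V/def2-TZVPD. Geometries and energies both include a correction from a small network trained on similar steps at the potential's target DFT level.

For the new bonds, C8-N9 at the saddle, 2.17 Å, is longer than C2-N4, 2.12 Å. Beside these stand the ring bonds of the product, with a C2-N4 separation of 1.35 Å at the product end of the path and C8-N9 measuring 1.36 Å in the path's last minimum.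

The saddle point shows a bond order of 0.26 for C2-N4 at the transition state and a bond order of 0.26 for C8-N9. The two multiple bonds appear there with a bond order of 2.59 for C2-C8 and a bond order of 2.08 for N7-N9.

Now the energies. Numbers mean gas-phase electronic energy, measured from the isolated molecules.

This step has a barrier of 10.5 kcal/mol. One starting conformer lies behind the barrier.

Between the two sides the calculation finds a reaction energy that comes to -82.0 kcal/mol, between the separate, relaxed molecules of both sides.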